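The forecaster pictured a three-atom unit meeting a two-atom unit in `c1ccc([N+:5](=[CH2:2])[O-:9])cc1.[CH2:6]=[CH2:3]>>c1ccc([N:5]2[CH2:2][CH2:6][CH2:3][O:9]2)cc1`. As drawn, from left to right, this step is a 1,3-dipolar cycloaddition of a nitrone to an alkene. Partner A is `[CH2:2]=[N+:5]([O-:9])c1ccccc1`, which bears C2, N5 and O9, and partner B is `[CH2:6]=[CH2:3]`, which bears C3 and C6.

I read the drawing before anything else. C2 carries two hydrogens and a double bond to N5. N5 carries the phenyl ring, a formal positive charge and O9. O9 carries a formal negative charge. The other molecule holds just C6 and C3, joined by a double bond. On the right of the arrow, C2-C6 is a new bond. O9-C3 is a new bond too. C2-N5 drops to a single bond. C6-C3 drops to a single bond as well. The new ring runs from N5 to C2, on to C6 and C3, then through O9 back to N5. I count five ring atoms in the drawn product. The phenyl ring stays on N5.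

Now the forecaster's thinking. I take the barrier, then the lengths, then the position of the transition state.

The forecaster reasoned that an unsubstituted partner B would bring no polar activation. It expected orbital overlap to drive the barrier more than charge transfer. The forecaster mistakenly reasoned that a count from a bound complex would carry a free-energy penalty for lost translation and rotation, a penalty that is largely paid already when the complex forms.

On the lengths, the forecaster mistook C2 for the more nucleophilic end of the dipole, which in a nitrone is the oxygen. It expected C2-C6 to be the shorter forming bond at the transition state. It expected O9-C3 to be slightly longer.

The forecaster expected the double bond of partner B to be only partly stretched. The forecaster concluded that the transition state should be early because two sigma bonds would form from a pi bond and a dipole in an exothermic step.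

Now the calculation. I begin at the saddle point. It has a single imaginary frequency of 381i cm-1. Along the path the bonds change in one stage.

I commit to one convention for the energies. Here the level is ωB97M-V/def2-TZVP//B3LYP-D3(BJ)/def2-SVP in the gas phase, energies are told in free energy (low modes after Grimme, 1 M) and a barrier is measured from the complex of the two partners, save where something else is named.

What does it cost to reach the saddle point? Deforming the partners is one part of the answer: the electronic distortion energy of partner A at B3LYP-D3(BJ)/def2-SVP in the gas phase, 10.3 kcal/mol, is larger than that of partner B, 5.1 kcal/mol. Next stands an electronic interaction energy of -11.8 kcal/mol between the two distorted partners at the transition state at B3LYP-D3(BJ)/def2-SVP in the gas phase. The frontier orbitals are the next thing I check. The gap from the HOMO of partner B to the LUMO of partner A at B3LYP-D3(BJ)/def2-SVP, 6.0 eV, is smaller than the gap from the HOMO of partner A to the LUMO of partner B at B3LYP-D3(BJ)/def2-SVP, 6.3 eV.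

I step back to the whole reaction. It comes to a -30.3 kcal/mol reaction energy at ωB97M-V/def2-TZVP//B3LYP-D3(BJ)/def2-SVP in the gas phase, in free energy (low modes after Grimme, 1 M), between the minima at the two ends of the path.

Now the climb. One count of it is a barrier of 3.7 kcal/mol at B3LYP-D3(BJ)/def2-SVP in the gas phase, in electronic energy, above the separated molecules. The count I commit to is a barrier of 14.9 kcal/mol at ωB97M-V/def2-TZVP//B3LYP-D3(BJ)/def2-SVP in the gas phase, in free energy (low modes after Grimme, 1 M), above the complex of the two partners. The blind forecast of 21.0 kcal/mol for the barrier in free energy (low modes after Grimme, 1 M) above the complex of the two partners at ωB97M-V/def2-TZVP//B3LYP-D3(BJ)/def2-SVP in the gas phase lies 6.1 kcal/mol over the calculated value.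

I move on to the geometry of the optimised structure. The carbon end of the new ring shows C2-C6 measuring 2.19 Å at the transition state. The forecast of 2.20 Å for C2-C6 is 0.01 Å longer than the calculated value and counts as a hit. The oxygen end shows O9-C3 measuring 2.21 Å. The forecast of 2.30 Å for O9-C3 is 0.09 Å longer than the calculated value and counts as a hit. For scale, the finished ring has C2-C6 measuring 1.54 Å at the product end of the path and O9-C3 measuring 1.44 Å.

How far have the bonds come at the saddle point? I fix my terms here. The bond orders are of Wiberg's kind, in the IAO basis and the charges are IAO charges, at B3LYP-D3(BJ)/def2-SVP. The forming pair shows C2-C6 with a bond order of 0.38 at the transition state and O9-C3 with a bond order of 0.30. The bonds inside the partners stand at C2-N5 with a bond order of 1.35, C6-C3 with a bond order of 1.60 and N5-O9 with a bond order of 1.22. The two forming bonds have made 33% of their change in bond order on average. The blind forecast that the transition state would be early holds: the transition state is early.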